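How high is the barrier of this step in two kinds of calculation, and what allowance do I carry to a next step of its class?

Take the drawing in front of you, with its labels on the reacting atoms: `FC(F)(F)OC[C:9](=[O+:7][O-:3])[CH2:6]OC(F)(F)F>>FC(F)(F)OC/[C:9]([O:7][OH:3])=[CH:6]/OC(F)(F)F`.

As drawn, from left to right, this step is a 1,4-shift of a hydrogen from the syn alkyl group of a carbonyl oxide to its end oxygen.

In the reactant, C9 is the carbon of the carbonyl oxide. It is double-bonded to O7, which bears the formal positive charge, and O7 is joined to the end oxygen O3, which bears the formal negative charge. C9 has two carbon neighbours. One is C6, a methylene carbon with H6, a second hydrogen and a trifluoromethoxy group attached through its oxygen. The other is an unlabelled methylene carbon with a trifluoromethoxy group of its own, the same arm as drawn. The reacting atoms make an open chain of C6, C9, O7 and O3, with H6 on the C6 end. O3 carries nothing beyond O7.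

In this step H6-C6 breaks and H6-O3 forms. C6-C9 rises to a double bond, and C9-O7 drops to a single bond. The product has a hydroperoxy group on C9, with O3 now bearing the former H6, and C6 now bears one hydrogen beside its trifluoromethoxy group. Neither O7 nor O3 has a formal charge in it.

Gas phase, electronic energies, barriers from the reactant at its lowest located minimum; the geometries come from B3LYP-D3(BJ)/def2-SVP. +0.3 kcal/mol: by so much this step's barrier moves from B3LYP/def2-SVP, 26.1 kcal/mol, to B3LYP-D3(BJ)/def2-SVP, 26.4 kcal/mol. Computed alike, 63 steps of its class show a median move of +0.2 kcal/mol; between -0.4 kcal/mol and +1.9 kcal/mol fall eight of ten moves: this step lies inside that span. At +0.2 kcal/mol the class's median move adds little, so the allowance matters most; the class's median added to the barrier at B3LYP/def2-SVP estimates the barrier at B3LYP-D3(BJ)/def2-SVP for a next step computed alike, 1.7 kcal/mol being the allowance: the sum lay that near in eight of ten or more of the steps counted. This step itself: 26.1 kcal/mol at B3LYP/def2-SVP against 26.4 kcal/mol at B3LYP-D3(BJ)/def2-SVP, 0.3 kcal/mol apart; with the median added 26.3 kcal/mol, 0.1 kcal/mol apart: within the allowance. This step is one of the 63 steps counted.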